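`c1ccc(O[C:9]([CH:10]=[C:1]=[O:4])=[O:5])cc1.[CH2:8]=[O:2]>>c1ccc(O[C:9]2=[CH:10][C:1](=[O:4])[O:2][CH2:8][O:5]2)cc1`

`Brc1ccc([C:9]([CH:10]=[C:1]=[O:4])=[O:5])cc1.[CH2:8]=[O:2]>>Brc1ccc([C:9]2=[CH:10][C:1](=[O:4])[O:2][CH2:8][O:5]2)cc1`

The two reactions drawn here belong to one class: read from left to right, each is a [4+2] cycloaddition of an alpha-oxoketene with a carbonyl compound to a 1,3-dioxin-4-one.

One group separates the two structures, and it stands on C9. The phenoxy member has a phenyl ring joined to C9 through an oxygen atom; the 4-bromophenyl member has a benzene ring joined to C9 directly by a ring carbon, with bromine on the ring carbon opposite. Everything else in the two drawings is identical. The first molecule of each member is the alpha-oxoketene: C9 carries the carbonyl oxygen O5 and is joined to C10, which bears one hydrogen and is double-bonded to the ketene carbon C1, and C1 carries O4. The second molecule is formaldehyde, with C8 double-bonded to O2. Two bonds form, O5-C8 and C1-O2, and no atom leaves. C9-C10 rises to a double bond, while O5-C9, C10-C1 and C8-O2 each drop to a single bond. C9 takes on no new partner, but it is bonded directly to O5, which does; C1 lies beyond C10. Each product holds a six-membered ring. Its atoms run C9, C10, C1, O2, C8, O5 and back to C9, with O4 as the carbonyl oxygen on C1, C8 as a methylene, and the changed group on C9.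

All barriers here are electronic energies in the gas phase; no lower barrier is named where the two lie within 1.0 kcal/mol; the energies at both levels rest on the geometries optimised at B3LYP-D3(BJ)/def2-SVP; a barrier means, for both members, the height above the separated molecules.

The phenoxy member comes to a barrier of 5.7 kcal/mol at M06-2X/def2-TZVP, the 4-bromophenyl member to one of 3.9 kcal/mol; between the two lies a gap of 1.8 kcal/mol, the 4-bromophenyl member being the lower.

The phenoxy member's barrier stands at 4.4 kcal/mol and the 4-bromophenyl member's at 3.0 kcal/mol at ωB97M-V/def2-TZVP; the gap is 1.4 kcal/mol, and the lower barrier is the 4-bromophenyl member's.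

Between M06-2X/def2-TZVP and ωB97M-V/def2-TZVP the two barriers move by -1.3 kcal/mol (the phenoxy member) and -0.9 kcal/mol (the 4-bromophenyl member); the gap, the 4-bromophenyl member's barrier less the phenoxy member's, goes from -1.8 kcal/mol to -1.4 kcal/mol: a move of 0.4 kcal/mol.

With 628 pairs of 377 reactions of this class counted, the median size of a barrier's move is 1.3 kcal/mol, that of a gap's move 0.3 kcal/mol; 0.6 kcal/mol or less holds for eight of ten gaps; among the 302 pairs with a called gap at M06-2X/def2-TZVP the order is the same at ωB97M-V/def2-TZVP for 245, the other way round for none and too close to call for 57; this pair is one of those counted.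

Where a further pair of the class comes in, the estimate of the gap at ωB97M-V/def2-TZVP is the gap at M06-2X/def2-TZVP, to within 0.6 kcal/mol in eight cases of ten; a single barrier is another matter: its median move, 1.3 kcal/mol, is at least twice the gap's, 0.3 kcal/mol; these numbers are on the change of level alone, not on how true either level is.

This pair's own move of the gap, 0.4 kcal/mol, lies within the 0.6 kcal/mol of eight in ten; the pair's order holds: the 4-bromophenyl member has the lower barrier at M06-2X/def2-TZVP and at ωB97M-V/def2-TZVP.

How often such an estimate holds was counted on some computed cases of the class; for further cases it may hold less often.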